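Let us put the step on the board: `CS(=O)(=O)[C:1]([CH:5]=[CH2:3])=[CH2:4].CC(=O)OC[CH:2]=[O:8]>>CC(=O)OC[C@H:2]1[CH2:4][C:1](S(C)(=O)=O)=[CH:5][CH2:3][O:8]1`. We read the groups before anything else. The methylsulfonyl group stands on C1, the inner carbon bonded to both C4 and C5, while C3 and C4 are bare methylene ends. On the aldehyde, C2 carries one hydrogen and the acetoxymethyl group, and O8 is bonded to C2 alone.

As drawn, from left to right, this step is a hetero-Diels-Alder reaction of a diene with a heterodienophile.

In the drawing, C4-C2 forms and C3-O8 forms, and the product holds a ring of six atoms. C1-C5 rises to a double bond. C4-C1 drops to a single bond, C5-C3 drops to a single bond, and C2-O8 drops to a single bond.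

The forecaster judged the pairing poorly matched. It reasoned that the sulfonyl group would draw electron density from the diene, and that a plain aldehyde would be no electron-rich partner either. The forecaster expected a barrier somewhat above that of a well-matched all-carbon cycloaddition. The forecaster reasoned that trading two pi bonds for two sigma bonds would pay, with a carbon-carbon pi bond regained next to the sulfonyl group. It expected a downhill step that would release less than an all-carbon case since the carbonyl pi bond would be strong.

Now we need an energy. The setting, unless another is named: electronic energy, ωB97M-V/def2-TZVP//B3LYP-D3(BJ)/def2-SVP, the gas phase, with a barrier measured from the separated molecules. For this saddle point we write down a barrier that comes to 21.1 kcal/mol above the separated molecules, in electronic energy at ωB97M-V/def2-TZVP//B3LYP-D3(BJ)/def2-SVP in the gas phase. The blind forecast of 29.0 kcal/mol for the barrier in electronic energy above the separated molecules at ωB97M-V/def2-TZVP//B3LYP-D3(BJ)/def2-SVP in the gas phase came out 7.9 kcal/mol too high.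

Let us walk through the kinds of energy, one line each. The first line on the board is a barrier that comes to 23.1 kcal/mol above the separated molecules, in electronic energy with zero-point energy at ωB97M-V/def2-TZVP//B3LYP-D3(BJ)/def2-SVP in the gas phase. The enthalpy of activation is the heat that must be taken up at constant pressure to bring the separated molecules to the saddle point. Here we have a barrier that comes to 22.2 kcal/mol above the separated molecules, in enthalpy at ωB97M-V/def2-TZVP//B3LYP-D3(BJ)/def2-SVP in the gas phase. The next line carries a barrier that comes to 37.5 kcal/mol above the separated molecules, in free energy (harmonic, 1 atm) at ωB97M-V/def2-TZVP//B3LYP-D3(BJ)/def2-SVP in the gas phase. With the low modes treated after Grimme, we write a barrier that comes to 38.0 kcal/mol above the separated molecules, in free energy (low modes after Grimme, 1 atm) at ωB97M-V/def2-TZVP//B3LYP-D3(BJ)/def2-SVP in the gas phase. Turning to the standard state, we find a barrier that comes to 35.6 kcal/mol above the separated molecules, in free energy (harmonic, 1 M) at ωB97M-V/def2-TZVP//B3LYP-D3(BJ)/def2-SVP in the gas phase. Its partner line, with the low modes after Grimme, is a barrier that comes to 36.1 kcal/mol above the separated molecules, in free energy (low modes after Grimme, 1 M) at ωB97M-V/def2-TZVP//B3LYP-D3(BJ)/def2-SVP in the gas phase.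

Now we keep the geometries and change the method. With the saddle point and the minima on both sides kept as optimised at B3LYP-D3(BJ)/def2-SVP, the barrier in electronic energy above the separated molecules in the gas phase comes to 12.8 kcal/mol at B3LYP-D3(BJ)/def2-SVP, 18.5 kcal/mol at M06-2X/6-311+G(d,p), 16.5 kcal/mol at PBE0-D3(BJ)/def2-TZVP and 21.1 kcal/mol at ωB97M-V/def2-TZVP. We can also set two of these against the level that made the geometries. With B3LYP-D3(BJ)/def2-SVP as the reference, M06-2X/6-311+G(d,p)//B3LYP-D3(BJ)/def2-SVP gives a barrier, counted from the separated molecules, that is 5.7 kcal/mol higher, in electronic energy in the gas phase. With B3LYP-D3(BJ)/def2-SVP as the reference, PBE0-D3(BJ)/def2-TZVP//B3LYP-D3(BJ)/def2-SVP gives a barrier, counted from the separated molecules, that is 3.7 kcal/mol higher, in electronic energy in the gas phase.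

Where does the step lead? The path ends with a reaction energy that comes to -24.8 kcal/mol between the minima at the two ends of the path, in electronic energy at ωB97M-V/def2-TZVP//B3LYP-D3(BJ)/def2-SVP in the gas phase. We also note a reaction energy that comes to -22.4 kcal/mol between the minima at the two ends of the path, in electronic energy at B3LYP-D3(BJ)/def2-SVP in the gas phase. The two sides show a reaction energy that comes to -32.4 kcal/mol between the separate, relaxed molecules of the two sides, in electronic energy at ωB97M-V/def2-TZVP//B3LYP-D3(BJ)/def2-SVP in the gas phase. The blind forecast of -19.0 kcal/mol for the reaction energy in electronic energy between the separate, relaxed molecules of the two sides at ωB97M-V/def2-TZVP//B3LYP-D3(BJ)/def2-SVP in the gas phase came out 13.4 kcal/mol too high.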